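On seeing `[CH2:9]=[C:1]([CH:8]=O)/[CH:2]=[C:6](/N)O` and `[CH2:9]=[C:1]=[CH:2][C:6](N)(O)[CH:8]=O`, the forecaster thought of a shift of the formyl group along a chain of three carbons. The drawn structures show what must happen. C8 is the carbon of the aldehyde. The bond C1-C8 breaks and the bond C6-C8 forms. C6 carries the amino and the hydroxyl group and ends with four single bonds, while C1 ends as the middle carbon of an allene.

How high would the climb be? The forecaster reasoned that the two heteroatom groups on C6 push electron density through C2 toward C1. It reasoned that C8 is electrophilic, and it mistook C6 for the nucleophilic end, which in this donor-substituted double bond is C2. The forecaster expected a dipolar transition state with its positive charge on C6 supported by nitrogen and oxygen, and it thought that this should make the shift easier than that of a plain alkyl group. The forecaster also argued that a carbon group bridging two ends of a three-carbon unit should remain costly.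

Where on the path would the saddle point lie? The forecaster expected the loss of the conjugated diene to pull the transition state toward the product side. It reasoned that a bridging arrangement should keep the two partial bonds alike, and it concluded that the saddle point would be central. The forecaster expected the new bond to be somewhat longer than the stretched old one.

Now the geometry. In the reactant the optimised structure has a C1-C8 distance of 1.48 Å at the reactant end of the path. At the saddle point four of the five labelled atoms make up a ring, and there the formyl carbon sits at a C6-C8 distance of 1.84 Å at the transition state. On this contact, the forecast of 2.15 Å for C6-C8 was 0.31 Å too long. The bond that is being given up shows a C1-C8 distance of 1.88 Å. The forecast of 2.05 Å for C1-C8 was 0.17 Å too long.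

How far have the two bonds come? A word on terms: by bond order is meant the Wiberg bond order in the IAO basis, by charge the IAO charge, at B3LYP-D3(BJ)/def2-SVP. The analysis assigns a bond order of 0.49 for C6-C8 at the transition state and a bond order of 0.47 for C1-C8. In terms of progress, the two forming and breaking bonds have made 55% of their change in bond order on average. As to the place of the saddle point, the blind forecast that the transition state would be central holds: the saddle point is central.

What does the step cost? For all that follows, energies are given in electronic energy at ωB97M-V/def2-TZVP//B3LYP-D3(BJ)/def2-SVP in the gas phase, unless something else is named, and a barrier is counted from the minimum at the reactant end of the path. Between its two end points the path shows a reaction energy of 30.6 kcal/mol in electronic energy between the minima at the two ends of the path at ωB97M-V/def2-TZVP//B3LYP-D3(BJ)/def2-SVP in the gas phase. The calculation finds an 86.5 kcal/mol barrier in electronic energy above the minimum at the reactant end of the path at ωB97M-V/def2-TZVP//B3LYP-D3(BJ)/def2-SVP in the gas phase. Regarding that height, the blind forecast of 36.0 kcal/mol for the barrier in electronic energy above the minimum at the reactant end of the path at ωB97M-V/def2-TZVP//B3LYP-D3(BJ)/def2-SVP in the gas phase was 50.5 kcal/mol too low.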